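In `C/[C:2](c1ccc(C#N)cc1)=[S+:6]\[O-:9].FC(F)(F)[C:3]#[CH:1]>>C[C@:2]1(c2ccc(C#N)cc2)[S:6][O:9][C:3](C(F)(F)F)=[CH:1]1`, C2 carries a methyl group and a phenyl ring with a cyano group in the para position, and it is double-bonded to S6, which carries O9. S6 bears a formal positive charge and O9 a formal negative one. In the alkyne, C1 carries a hydrogen and C3 a trifluoromethyl group. Two bonds form, C2-C1 and O9-C3, and C2-S6 drops to a single bond. The ring of the product holds five atoms: C2, S6, O9, C3 and C1, with a double bond between C1 and C3.

As drawn, from left to right, this step is a 1,3-dipolar cycloaddition of a sulfine (a thiocarbonyl oxide) to an alkyne.

How high should the barrier be, judged from these groups alone? The forecaster reasoned that the trifluoromethyl group would make the alkyne a reasonably good acceptor. One would expect the cyano-bearing ring to lower the dipole's occupied orbital and slow the addition somewhat. The forecaster expected the methyl group to add a cost as C2 changes from planar to tetrahedral. It thought the linear alkyne would pay for bending its substituents.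

How much energy should the step release? The forecaster reasoned that trading two pi bonds for two sigma bonds would be strongly favourable. It expected the weak sulfur-oxygen bond in the ring to give part of that back.

What does the calculation make of the climb? Barriers are counted from the separated molecules; unless something else is named they are given in electronic energy, in the gas phase, at ωB97M-V/def2-TZVP//B3LYP-D3(BJ)/def2-SVP. On that footing the step has a barrier of 20.0 kcal/mol in electronic energy above the separated molecules at ωB97M-V/def2-TZVP//B3LYP-D3(BJ)/def2-SVP in the gas phase. The blind forecast of 22.0 kcal/mol for the barrier in electronic energy above the separated molecules at ωB97M-V/def2-TZVP//B3LYP-D3(BJ)/def2-SVP in the gas phase came out 2.0 kcal/mol too high, which counts as a hit.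

What becomes of that number as the kind of energy changes? The first correction yields a barrier of 20.8 kcal/mol in electronic energy with zero-point energy above the separated molecules at ωB97M-V/def2-TZVP//B3LYP-D3(BJ)/def2-SVP in the gas phase. The enthalpy of activation is the heat content of the saddle point minus that of the reactants, with zero-point and thermal energy of motion included. The next rung shows a barrier of 20.3 kcal/mol in enthalpy above the separated molecules at ωB97M-V/def2-TZVP//B3LYP-D3(BJ)/def2-SVP in the gas phase. Free energy comes next, with a barrier of 33.4 kcal/mol in free energy (harmonic, 1 atm) above the separated molecules at ωB97M-V/def2-TZVP//B3LYP-D3(BJ)/def2-SVP in the gas phase. A separate treatment of the low modes leads to a barrier of 34.5 kcal/mol in free energy (low modes after Grimme, 1 atm) above the separated molecules at ωB97M-V/def2-TZVP//B3LYP-D3(BJ)/def2-SVP in the gas phase. The standard state is the remaining choice, and it gives a barrier of 31.5 kcal/mol in free energy (harmonic, 1 M) above the separated molecules at ωB97M-V/def2-TZVP//B3LYP-D3(BJ)/def2-SVP in the gas phase. Both choices at once lead to a barrier of 32.6 kcal/mol in free energy (low modes after Grimme, 1 M) above the separated molecules at ωB97M-V/def2-TZVP//B3LYP-D3(BJ)/def2-SVP in the gas phase.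

From where else can the count start? The two partners form a complex, and that zero brings a barrier of 23.3 kcal/mol in electronic energy above the complex of the two partners at ωB97M-V/def2-TZVP//B3LYP-D3(BJ)/def2-SVP in the gas phase. The same zero yields a barrier of 25.3 kcal/mol in free energy (low modes after Grimme, 1 atm) above the complex of the two partners at ωB97M-V/def2-TZVP//B3LYP-D3(BJ)/def2-SVP in the gas phase.

Where does the step lead? The path ends with a reaction energy in electronic energy between the minima at the two ends of the path at ωB97M-V/def2-TZVP//B3LYP-D3(BJ)/def2-SVP in the gas phase that comes to -48.6 kcal/mol. The geometry method reports a reaction energy in electronic energy between the minima at the two ends of the path at B3LYP-D3(BJ)/def2-SVP in the gas phase that comes to -55.0 kcal/mol. The calculation also shows a reaction energy in electronic energy between the separate, relaxed molecules of the two sides at ωB97M-V/def2-TZVP//B3LYP-D3(BJ)/def2-SVP in the gas phase that comes to -51.9 kcal/mol. The blind forecast of -30.0 kcal/mol for the reaction energy in electronic energy between the separate, relaxed molecules of the two sides at ωB97M-V/def2-TZVP//B3LYP-D3(BJ)/def2-SVP in the gas phase came out 21.9 kcal/mol too high.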